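Question: for the step below, what barrier does each level of theory give, and how far does each number differ from the one at the level of the geometry?

In `Fc1ccc([N:2]=[N+:3]=[N-:7])cc1`, N2 carries the fluorophenyl ring, N3 stands in the middle of the azide group, and N7 is its open end. In `FC(F)C[C:9]#[CH:8]`, the alkyne carbon C9 carries a methylene group with a difluoromethyl end, and C8 carries the terminal hydrogen. The step as drawn is `Fc1ccc([N:2]=[N+:3]=[N-:7])cc1.FC(F)C[C:9]#[CH:8]>>Fc1ccc(-[n:2]2[n:3][n:7][cH:8][c:9]2CC(F)F)cc1`. As drawn, from left to right, this step is a 1,3-dipolar cycloaddition of an azide to an alkyne. Two bonds form, N2-C9 and N7-C8, and the fluorophenyl ring and the difluoroethyl chain end up on neighbouring ring atoms of the product, N2 and C9. At the saddle point the reacting atoms form a ring of five atoms.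

That saddle point and the minima on both sides were optimised at B3LYP-D3(BJ)/def2-SVP, and every other level is a single point on those structures. What barrier belongs to the geometry's own level? What do the other levels give for this step? And how far does each of them stand from the first number?

Unless something else is named, barriers are counted from the separated molecules and given in electronic energy, in the gas phase, at B3LYP-D3(BJ)/def2-SVP. On that footing the step has a barrier that comes to 13.6 kcal/mol in electronic energy above the separated molecules at B3LYP-D3(BJ)/def2-SVP in the gas phase. Two of the other levels share a basis set. The first of this pair yields a barrier that comes to 22.1 kcal/mol in electronic energy above the separated molecules at M06-2X/def2-TZVP//B3LYP-D3(BJ)/def2-SVP in the gas phase. The second of the pair yields a barrier that comes to 16.4 kcal/mol in electronic energy above the separated molecules at PBE0-D3(BJ)/def2-TZVP//B3LYP-D3(BJ)/def2-SVP in the gas phase. The remaining level shares its basis set with the geometry's own level, and there the step has a barrier that comes to 17.7 kcal/mol in electronic energy above the separated molecules at ωB97X-D/def2-SVP//B3LYP-D3(BJ)/def2-SVP in the gas phase.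

Now the two ends of the path, the separate reactants and the product. The geometry's own level yields a reaction energy that comes to -72.0 kcal/mol in electronic energy between the separate, relaxed molecules of the two sides at B3LYP-D3(BJ)/def2-SVP in the gas phase. In the same order of levels, the calculation next arrives at a reaction energy that comes to -67.5 kcal/mol in electronic energy between the separate, relaxed molecules of the two sides at M06-2X/def2-TZVP//B3LYP-D3(BJ)/def2-SVP in the gas phase. Then comes a reaction energy that comes to -73.9 kcal/mol in electronic energy between the separate, relaxed molecules of the two sides at PBE0-D3(BJ)/def2-TZVP//B3LYP-D3(BJ)/def2-SVP in the gas phase. The remaining level closes the series with a reaction energy that comes to -78.9 kcal/mol in electronic energy between the separate, relaxed molecules of the two sides at ωB97X-D/def2-SVP//B3LYP-D3(BJ)/def2-SVP in the gas phase.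

What separates each barrier from the first one? For the first level of the pair, with B3LYP-D3(BJ)/def2-SVP as the reference, M06-2X/def2-TZVP//B3LYP-D3(BJ)/def2-SVP gives a barrier, counted from the separated molecules, that is 8.5 kcal/mol higher, in electronic energy in the gas phase. For the second level of the pair, with B3LYP-D3(BJ)/def2-SVP as the reference, PBE0-D3(BJ)/def2-TZVP//B3LYP-D3(BJ)/def2-SVP gives a barrier, counted from the separated molecules, that is 2.8 kcal/mol higher, in electronic energy in the gas phase. For the level that shares its basis set with the geometry's own level, with B3LYP-D3(BJ)/def2-SVP as the reference, ωB97X-D/def2-SVP//B3LYP-D3(BJ)/def2-SVP gives a barrier, counted from the separated molecules, that is 4.1 kcal/mol higher, in electronic energy in the gas phase.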